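`CC(=O)[N-:7][N+:3](C)=[CH2:6].CC(=O)N[CH:8]=[CH2:4]`

Two bonds have to be made in this step: C6-C4 forms between the methylene carbon of `CC(=O)[N-:7][N+:3](C)=[CH2:6]` and the terminal carbon of the alkene `CC(=O)N[CH:8]=[CH2:4]`, and N7-C8 forms between the acylated, formally anionic nitrogen and the alkene carbon that bears the acetamido group. No bond of either molecule is broken outright. C6-N3 drops to a single bond, and C4-C8 drops to a single bond as well. The atoms N3, C6, C4, C8 and N7 thereby close a five-membered ring, and the product is `CC(=O)N[C@H:8]1[N:7](C(C)=O)[N:3](C)[CH2:6][CH2:4]1`, in which the two ring nitrogens are neighbours, one carrying a methyl group and the other an acetyl group.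

The saddle point located for this addition has the endo shape. It and the minima on both sides were optimised at B3LYP-D3(BJ)/def2-SVP in the gas phase; all other levels considered below are single points on those structures. What remains open is a matter of numbers. How high is the barrier, and by how much does the value differ once the energy is evaluated at another level?

The convention comes before any value: barriers are counted from the separated molecules; unless something else is named they are given in electronic energy, in the gas phase, at B3LYP-D3(BJ)/def2-SVP.

The shifts are taken one by one, in the order that the names of the levels suggest. Set against B3LYP-D3(BJ)/def2-SVP, B3LYP/6-31G(d)//B3LYP-D3(BJ)/def2-SVP raises the barrier, counted from the separated molecules, by 11.3 kcal/mol, both in electronic energy in the gas phase. Set against B3LYP-D3(BJ)/def2-SVP, B3LYP-D3(BJ)/def2-TZVP//B3LYP-D3(BJ)/def2-SVP raises the barrier, counted from the separated molecules, by 5.0 kcal/mol, both in electronic energy in the gas phase. Next in the sequence, set against B3LYP-D3(BJ)/def2-SVP, M06-2X/def2-TZVP//B3LYP-D3(BJ)/def2-SVP raises the barrier, counted from the separated molecules, by 8.2 kcal/mol, both in electronic energy in the gas phase. For the two remaining levels, set against B3LYP-D3(BJ)/def2-SVP, PBE0-D3(BJ)/def2-SVP//B3LYP-D3(BJ)/def2-SVP moves the barrier, counted from the separated molecules, by 0.4 kcal/mol, which counts as about the same, both in electronic energy in the gas phase. Finally, set against B3LYP-D3(BJ)/def2-SVP, ωB97X-D/def2-SVP//B3LYP-D3(BJ)/def2-SVP raises the barrier, counted from the separated molecules, by 3.7 kcal/mol, both in electronic energy in the gas phase.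

As for the barriers themselves, keeping the structures of the saddle point and of the minima on both sides as B3LYP-D3(BJ)/def2-SVP gave them, the barrier in electronic energy above the separated molecules in the gas phase is 5.3 kcal/mol at B3LYP-D3(BJ)/def2-SVP, 16.6 kcal/mol at B3LYP/6-31G(d), 10.3 kcal/mol at B3LYP-D3(BJ)/def2-TZVP, 13.5 kcal/mol at M06-2X/def2-TZVP, 5.6 kcal/mol at PBE0-D3(BJ)/def2-SVP and 9.0 kcal/mol at ωB97X-D/def2-SVP.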